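I start with what is drawn. The methyl member is `C=[C:1]=[N:8]/[CH:4]=[CH:6]\C` and it closes to `C=[C:1]1[N:8]=[CH:4][CH:6]1C`. The hydroxy member is `C=[C:1]=[N:8]/[CH:4]=[CH:6]\O` and it closes to `C=[C:1]1[N:8]=[CH:4][CH:6]1O`. In each, C6-C1 forms, and a ring of four atoms results: C1, N8, C4 and C6. C4-C6 drops to a single bond. C4-N8 rises to a double bond. N8-C1 drops to a single bond. A methylene group stays outside the ring on C1.

What is changed? Only the group on C6. That atom is one end of the new bond, so the change sits directly on a reacting atom.

What would one guess from the structures alone? The forecaster reasoned that C1 is the electrophilic end and that C6 attacks it as a nucleophile. It reasoned that a lone-pair donor on C6 should push electron density onto the attacking carbon, which is probably mistaken, as such a donor pushes density mainly onto the far alkene carbon, C4. The methyl group was thought to give only weak donation. The forecaster thought that the hydroxy group would give up its conjugation on closure, but it judged that cost to be the lesser effect. The forecaster expected the hydroxy member to close with the lower barrier, by a clear margin.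

Now I need energies, and a convention for them: what follows is electronic energy at ωB97M-V/def2-TZVP on geometries from B3LYP-D3(BJ)/def2-SVP in the gas phase wherever nothing else is named, with each barrier counted from the minimum at the reactant end of the path. On the ordering of the two barriers, the blind forecast that the hydroxy member would have the lower barrier does not hold: the barrier in electronic energy above the minimum at the reactant end of the path at ωB97M-V/def2-TZVP//B3LYP-D3(BJ)/def2-SVP in the gas phase for the methyl member, 42.1 kcal/mol, is lower than that for the hydroxy member, 53.5 kcal/mol. The blind forecast of 2.5 kcal/mol for the gap by which the hydroxy member would lie below the other, both barriers taken in electronic energy above the minimum at the reactant end of the path at ωB97M-V/def2-TZVP//B3LYP-D3(BJ)/def2-SVP in the gas phase, came out 13.9 kcal/mol too large.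

I commit to the difference itself. In the calculation, the barrier in electronic energy above the minimum at the reactant end of the path at ωB97M-V/def2-TZVP//B3LYP-D3(BJ)/def2-SVP in the gas phase of the hydroxy member lies 11.4 kcal/mol above that of the methyl member.

Next I look at the saddle points. The group stands on C6. The bond to ask about is C6-C1. The optimised structures say that C6-C1 at the transition state of the methyl member, 2.09 Å, and that bond at the transition state of the hydroxy member, 2.11 Å, are about the same. As for the place along the path, the transition state is central in both members.

Where does each step end? For the two ring products, the reaction energy in electronic energy between the minima at the two ends of the path at ωB97M-V/def2-TZVP//B3LYP-D3(BJ)/def2-SVP in the gas phase for the methyl member, -1.0 kcal/mol, is lower than that for the hydroxy member, 5.6 kcal/mol.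

One check remains, the barriers at the level of the geometries. The methyl member has a barrier of 44.3 kcal/mol in electronic energy above the minimum at the reactant end of the path at B3LYP-D3(BJ)/def2-SVP in the gas phase for the methyl member. The hydroxy member has a barrier of 56.4 kcal/mol in electronic energy above the minimum at the reactant end of the path at B3LYP-D3(BJ)/def2-SVP in the gas phase for the hydroxy member.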